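`C[N+:6](=[CH2:8])[N-:1]C(=O)C(F)(F)F.C[CH:2]=[CH2:9]>>C[N:6]1[CH2:8][CH2:9][C@H:2](C)[N:1]1C(=O)C(F)(F)F`

`C[N+:6](=[CH2:8])[N-:1]C(=O)C(F)(F)F.N#CC[CH:2]=[CH2:9]>>C[N:6]1[CH2:8][CH2:9][C@@H:2](CC#N)[N:1]1C(=O)C(F)(F)F`

The two reactions drawn here belong to one class: read from left to right, each is a 1,3-dipolar cycloaddition of an azomethine imine to an alkene.

Common to both reactions is the azomethine imine `C[N+:6](=[CH2:8])[N-:1]C(=O)C(F)(F)F`. Its three-atom unit runs from C8, a methylene carbon doubly bonded to N6, through N6, which carries a methyl group and a formal positive charge, to N1, which carries a formal negative charge and a trifluoroacetyl group. Each alkene partner has a terminal methylene carbon, C9, doubly bonded to C2, and C2 bears one hydrogen and one substituent. In the methyl member the alkene is propene, `[CH2:9]=[CH:2]C`; in the cyanomethyl member it is allyl cyanide, `[CH2:9]=[CH:2]CC#N`. The same bond changes occur in both reactions: two bonds form, C8-C9 and N1-C2, and no bond breaks. C8-N6 drops to a single bond, as does C9-C2, and N6 and N1 end without formal charge. The bond between the two nitrogen atoms stays in place. The one change from member to member is the group on C2: a methyl group in the methyl member, and a cyanomethyl group in the cyanomethyl member, where a methylene carbon links C2 to the cyano group. C2 gains a bond in the reaction, so the changed group sits directly on a reacting atom, with the cyano group beyond that methylene carbon. Each product is a saturated five-membered ring with two adjacent nitrogen atoms, a pyrazolidine. Around the ring the atoms run N1, N6, C8, C9, C2; N1 keeps the trifluoroacetyl group, N6 the methyl group, and C2, a new stereocentre in each product, the group that differs.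

Both members' barriers are counted from the separated molecules; no lower barrier is named where the two lie within 1.0 kcal/mol; each structure is optimised at B3LYP-D3(BJ)/def2-SVP, and the harmonic frequencies are computed on it at the same level; the level and the medium stay the same throughout: B3LYP-D3(BJ)/def2-SVP, in the gas phase; a zero-point-corrected energy holds the electronic energy and the zero-point energy of the harmonic vibrations. Each member's transition state is the endo one; the exo paths are not compared here. In electronic energy the calculation gives 4.8 kcal/mol for the methyl member and 2.6 kcal/mol for the cyanomethyl member: the cyanomethyl member has the lower barrier, by 2.2 kcal/mol. In the zero-point-corrected energy, the methyl member has a barrier of 6.5 kcal/mol and the cyanomethyl member one of 4.3 kcal/mol; the cyanomethyl member's is the lower by 2.2 kcal/mol. The methyl member's barrier moves by +1.7 kcal/mol from electronic energy to the zero-point-corrected energy, the cyanomethyl member's by +1.7 kcal/mol; the gap, the cyanomethyl member's barrier less the methyl member's, stays at -2.2 kcal/mol: unchanged to the tenth. With 105 pairs of 134 reactions of this class counted, barriers move by 1.6 kcal/mol in the median, gaps by 0.2 kcal/mol, each taken without its sign; in eight of ten pairs the gap moves by 0.5 kcal/mol at most; taken over the 79 pairs whose gap is called in electronic energy: the same order in the zero-point-corrected energy in 79, the other order in none, too close to call in none; the class's count takes in this pair too. As for a further pair of this class, the gap in electronic energy carries over to the zero-point-corrected energy as it is, within 0.5 kcal/mol in eight cases of ten; the barriers themselves move at least twice as far: 1.6 kcal/mol in the median against 0.2 kcal/mol; what is counted is what the change of the kind of energy does to a pair's gap, not the error of the harmonic treatment. For this pair the gap's move is 0.0 kcal/mol: within the 0.5 kcal/mol that covers eight cases of ten; the pair's order holds: the cyanomethyl member has the lower barrier in electronic energy and in the zero-point-corrected energy.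

How often such an estimate holds was counted on some computed cases of the class; for further cases it may hold less often.

Outside that comparison, on the same geometries, the more reliable ωB97M-V/def2-TZVP gives electronic barriers of 11.4 kcal/mol for the methyl member and 10.5 kcal/mol for the cyanomethyl member. By those values the two barriers are too close to rank. With zero-point energy, by the same corrections as above, they become 13.1 kcal/mol for the methyl member and 12.2 kcal/mol for the cyanomethyl member, so there the two barriers are too close to rank.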